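What happens to the atoms in `C[N:5]([N:1]=O)[CH:9](C)[C:3](=O)O>>C/[N:5]=[CH:9]/C.O=[N:1][C:3](=O)O`, and how high is the barrier of this step?

To get from the left side to the right, C3-N1 forms, C9-C3 breaks and N5-N1 breaks. Steps of two public data sets, computed anew, with the same pattern of forming, breaking and order-changing bonds between the same elements make up its class.

Let us go through the structures. The reactant, `C[CH:9]([C:3](=O)O)[N:5](C)[N:1]=O`, is an alanine whose nitrogen, N5, carries a methyl group and a nitroso group. The nitrogen of that nitroso group is N1, joined to N5 by a single bond and to its oxygen by a double bond. C9 is the alpha carbon of the amino acid: it bears one hydrogen, a methyl group, N5 and the carboxyl carbon C3. C3 carries a carbonyl oxygen and a hydroxyl group. As drawn, the four reacting atoms stand in an open chain: N1 is bonded to N5, N5 to C9, and C9 to C3. At the saddle point these reacting atoms form a ring of four atoms, with C3 and N1 as the pair that makes the new bond.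

The step gives two molecules. C9-N5 rises to a double bond. That makes the imine `C/[CH:9]=[N:5]/C`, in which N5 bears its methyl group and C9 bears its hydrogen and methyl group. The second product, `O=[N:1][C:3](=O)O`, holds the new bond between C3 and N1, and so a nitroso group now sits directly on a carboxyl carbon.

Counted from the minimum at the reactant end of the path: electronic energies, gas phase, geometries from B3LYP-D3(BJ)/def2-SVP throughout. Between B3LYP/def2-SVP and B3LYP-D3(BJ)/def2-SVP this step's barrier moves by -0.2 kcal/mol: from 64.0 kcal/mol to 63.8 kcal/mol. Of its class 48 steps are computed alike: for them that move has a median of -0.7 kcal/mol, and eight of ten lie between -1.4 kcal/mol and 0.0 kcal/mol: this step lies inside that span. Add the class's median to a barrier at B3LYP/def2-SVP: in eight of ten or more of these steps the sum lay within 0.7 kcal/mol of the barrier at B3LYP-D3(BJ)/def2-SVP; on a next step of the class allow for as much. On this step itself 64.0 kcal/mol with the median added gives 63.3 kcal/mol, 0.5 kcal/mol from the 63.8 kcal/mol at B3LYP-D3(BJ)/def2-SVP: within that allowance; without the median added the miss is 0.2 kcal/mol; this step is itself among the 48 steps counted.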